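Start with me at the reactant end of the path, where every bond still stands as drawn on the left of this reaction: `CC(=O)[C:9]#[N+:5][N-:3]C.CCOC(=O)[C:7]#[CH:1]>>CCOC(=O)[c:7]1[n:3](C)[n:5][c:9](C(C)=O)[cH:1]1`. Take the left side one molecule at a time. In the molecule with the two nitrogens, C9 carries the acetyl group and is joined by a triple bond to N5, which bears a formal positive charge. N5 is joined to N3, which bears a formal negative charge and a methyl group. In the other molecule, C7 carries the ester group and is joined by a triple bond to C1, and C1 carries one hydrogen.

Now read the right side. You see a ring of five atoms, running C7, N3, N5, C9, C1 and back to C7, with the methyl group still on N3, the ester group still on C7, the acetyl group still on C9 and the hydrogen still on C1. Two bonds form to close that ring: C9-C1 and N3-C7. So C9 and N3 each have to meet one end of the C1-C7 unit. Notice also that C9-N5 and C1-C7, both drawn triple on the left, are ring bonds on the right.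

The step drawn here, read from left to right, is a 1,3-dipolar cycloaddition of a nitrile imine to an alkyne.

You need two conventions for the walk along the path. The level is B3LYP-D3(BJ)/def2-SVP in the gas phase, the energies are given in electronic energy and a barrier is counted from the complex of the two partners, unless something else is named. Bond orders are Wiberg bond orders in the IAO basis.

Where does the transition state lie? The transition state lies at 14% of the stretch of the path in which the bonds change. Keep your eye on C9-C1 and N3-C7: the point at 14% of the stretch of the path in which the bonds change has an electronic energy at B3LYP-D3(BJ)/def2-SVP in the gas phase of 7.5 kcal/mol above the complex of the two partners, with 2.26 Å for C9-C1 (bond order 0.22), 2.63 Å for N3-C7 (0.10). For the height of the climb, the calculation gives a barrier of 7.5 kcal/mol at B3LYP-D3(BJ)/def2-SVP in the gas phase, in electronic energy, above the complex of the two partners. Beside it stands a barrier of 9.2 kcal/mol at ωB97M-V/def2-TZVP//B3LYP-D3(BJ)/def2-SVP in the gas phase, in electronic energy, above the complex of the two partners.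

How far have the bond changes come at the transition state? Judged by how far the bond changes have come at the transition state, 12% on average (under 40% early, over 60% late), the transition state is early; the per cent of the stretch says where it lies on the way, which is another measure. The path runs in one stage.

Do C9-C1 and N3-C7 change together, or one after the other? Along the path N3-C7 lags behind C9-C1. In terms of position, C9-C1 is half changed at 37% of the stretch of the path in which the bonds change, and N3-C7 is half changed at 64% of that stretch.

Now turn to C9-C1 and N3-C7 once more, at a second point of the path: the point at 49% of the stretch of the path in which the bonds change has an electronic energy at B3LYP-D3(BJ)/def2-SVP in the gas phase of 15.5 kcal/mol below the complex of the two partners, with 1.62 Å for C9-C1 (bond order 0.90), 2.35 Å for N3-C7 (0.43).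

The path goes on beyond the point at 49% of that stretch: the energy there is still 96.8 kcal/mol above the minimum at the product end of the path. The calculation gives a -112.3 kcal/mol reaction energy at B3LYP-D3(BJ)/def2-SVP in the gas phase, in electronic energy, between the minima at the two ends of the path.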